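How high is the barrier for `CCC(C)(C)[C:7]#[CH:6].C[BH:5]C>>CCC(C)(C)[C:7](=[CH2:6])[B:5](C)C`, and what does its transition state look like?

The forecaster reasoned from the structures alone that the empty p orbital on boron should engage the triple bond at the very start. Let us put names on the atoms, and then follow that thought through. As drawn, from left to right, this step is a hydroboration of an alkyne by a free monomeric borane, boron and hydrogen adding to one side over four centres. Partner A is `[CH:6]#[C:7]C(C)(C)CC`, which bears C6 and C7, and partner B is `C[BH:5]C`, which bears H5 and B5. Look at the drawing with care. C6 is the terminal carbon of the triple bond, and C7 is the internal one, attached to a quaternary carbon that bears two methyl groups and an ethyl group. B5 carries two methyl groups and H5. Two bonds form, C7-B5 and C6-H5, and one breaks, B5-H5. C6 and C7 are joined by a triple bond in partner A and by a double bond in the product.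

Now return to the forecaster. It reasoned that the carbon-boron bond would form ahead of the hydrogen transfer. The forecaster expected the carbon-boron distance at the transition state to be intermediate. It expected the bond between boron and hydrogen to be only modestly stretched, since the transfer of hydrogen would lag. The forecaster judged that the transition state would be early because the boron-hydrogen bond would be barely broken and the alkyne would be only slightly distorted. For the height of the barrier, the forecaster reasoned that a free monomeric borane would add easily. It thought that the quaternary group would add a penalty, and it argued that an alkyne would be less reactive than an alkene toward electrophilic boron.

Those are the expectations. Let us take the calculation one item at a time, beginning with the distances, since you can picture those most easily.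

For the carbon-boron bond, the path closes on C7-B5 measuring 1.58 Å at the product end of the path. Next comes C7-B5 measuring 1.92 Å at the transition state. The forecast of 1.95 Å for C7-B5 is 0.03 Å longer than the calculated value and counts as a hit. The bond between boron and hydrogen starts from B5-H5 measuring 1.21 Å at the reactant end of the path. Then comes B5-H5 measuring 1.23 Å at the transition state; on this distance, the forecast of 1.35 Å for B5-H5 is 0.12 Å longer than the calculated value. The third bond closes the path with C6-H5 measuring 1.09 Å at the product end of the path, and the transition state has C6-H5 measuring 1.97 Å at the transition state.

Distances alone give only part of the answer, so we turn to how far each bond has come. By bond order is meant the Wiberg bond order in the IAO basis, by charge the IAO charge, at B3LYP-D3(BJ)/def2-SVP. C7-B5 has made 41% of its change in bond order at the transition state. Beside that, B5-H5 has made 14% of its change in bond order, and C6-H5 has made 8% of its change in bond order. On average the three forming and breaking bonds stand at 21% of their change in bond order. The blind forecast that the transition state would be early holds: the saddle point is early. Along the path the bonds change in one stage, and along the path C6-H5 lags behind C7-B5.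

Which way does the charge go on the way up? Partner A has given up 0.26 e of charge at the transition state, and partner B has taken up 0.26 e of charge at the transition state. As for the frontier orbitals, the gap from the HOMO of partner B to the LUMO of partner A at B3LYP-D3(BJ)/def2-SVP, 9.7 eV, is larger than the gap from the HOMO of partner A to the LUMO of partner B at B3LYP-D3(BJ)/def2-SVP, 6.5 eV.

That leaves the energies, and here we need to fix the convention. Barriers are counted from the separated molecules; unless something else is named they are given in electronic energy, in the gas phase, at M06-2X/def2-TZVP//B3LYP-D3(BJ)/def2-SVP. What does it cost to bend the two molecules into shape? The electronic distortion energy of partner A at B3LYP-D3(BJ)/def2-SVP in the gas phase, 6.4 kcal/mol, is smaller than that of partner B, 17.4 kcal/mol. Against that cost stands an electronic interaction energy of -21.9 kcal/mol between the two distorted partners at the transition state at B3LYP-D3(BJ)/def2-SVP in the gas phase. The whole step comes with a -43.1 kcal/mol reaction energy in electronic energy between the separate, relaxed molecules of the two sides at M06-2X/def2-TZVP//B3LYP-D3(BJ)/def2-SVP in the gas phase.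

Now your question about the height. A first figure is a barrier of 2.9 kcal/mol in electronic energy above the separated molecules at M06-2X/6-311+G(d,p)//B3LYP-D3(BJ)/def2-SVP in the gas phase. Beside it stands a barrier of 3.2 kcal/mol in electronic energy above the separated molecules at M06-2X/def2-TZVP//B3LYP-D3(BJ)/def2-SVP in the gas phase. The blind forecast of 10.0 kcal/mol for the barrier in electronic energy above the separated molecules at M06-2X/def2-TZVP//B3LYP-D3(BJ)/def2-SVP in the gas phase lies 6.8 kcal/mol over the calculated value.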